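Begin with the drawing, and read off what sits around the reacting atoms: `COC(=O)c1ccc([C:5](=[O:9])[SiH3:2])cc1>>COC(=O)c1ccc([C:5][O:9][SiH3:2])cc1`. On the left, you see carbon C5 with three neighbours: oxygen O9, joined to it by a double bond; silicon Si2; and a carbon of a benzene ring. O9 has C5 as its one neighbour. Si2 bears three hydrogens besides C5, a plain silyl group with nothing larger on it. And what stands on the ring? The ring of six carbons carries two groups, placed opposite each other: the acyl carbon with its silicon, and a methyl ester group. The ester group carries no label, and it appears unchanged on the right of the drawing, as does the ring.

The step drawn here, read from left to right, is a 1,2-shift of silicon from carbon to oxygen in an acylsilane.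

Now, which bonds change, and between which atoms? You can count them from the labels, and all three lie among the same three atoms. Si2-O9 forms. Si2-C5 breaks. C5-O9 drops to a single bond. The three hydrogens on Si2 stay where they are, and so does the bond from C5 to the ring.

What is new in the product? O9 now bears two neighbours, C5 and Si2, and the silyl group sits on oxygen. C5 bears two neighbours as well, O9 and the ring carbon, and as drawn it is a carbene carbon.

Electronic energies in the gas phase, barriers from the reactant at its lowest located minimum; both levels on geometries from B3LYP-D3(BJ)/def2-SVP. This step's barrier reads 29.0 kcal/mol at M06-2X/def2-TZVP and 28.9 kcal/mol at ωB97M-V/def2-TZVP, a move by -0.1 kcal/mol. That move has a median of -0.2 kcal/mol in its class (41 steps computed alike) and runs from -0.5 kcal/mol to 0.0 kcal/mol in eight of ten: this step lies inside that span. The class's median move, -0.2 kcal/mol, is small: what counts on a next step of this class computed alike is the allowance: the barrier at M06-2X/def2-TZVP with the median added came within 0.3 kcal/mol of the barrier at ωB97M-V/def2-TZVP in eight of ten or more of these steps. For this step the sum is 28.8 kcal/mol and the barrier at ωB97M-V/def2-TZVP 28.9 kcal/mol: 0.1 kcal/mol apart, within the allowance; taken as it is, the barrier at M06-2X/def2-TZVP misses that at ωB97M-V/def2-TZVP by 0.1 kcal/mol; this step is itself among the 41 steps counted.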